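The forecaster thought first of a ring of reacting atoms, and it pictured the hydroxyl hydrogen handed over inside that ring while a carbon-carbon bond gives out. Before I go through its reasoning, the structures themselves, for my own reference.

The reactant is `C=[C:7](/[CH:5]=[CH:2]\C)[C:1](N)(O)[OH:8]`. C1 carries an amino group, two hydroxyl groups and C7. One of those hydroxyl groups is O8 with H8 on it. C7 bears a terminal methylene group and is bonded to C5, and C5 is double-bonded to C2, which carries a methyl group. The products are `N[C:1](O)=[O:8]` and `C=[C:7]=[CH:5][CH2:2]C`. Setting the drawings side by side: C2-H8 forms, O8-H8 breaks, C1-C7 breaks. C1-O8 rises to a double bond, C7-C5 rises to a double bond, and C5-C2 drops to a single bond. The reacting atoms H8, O8, C1, C7, C5 and C2 make up a ring of six atoms at the transition state.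

Now the forecast, shortened. The forecaster reasoned that a carbon with an amino group and two hydroxyl groups should be eager to expel a substituent and collapse to a carbonyl. It thought the lone pairs on nitrogen and on the remaining oxygen would stabilise the developing carbonyl, and that they would also stabilise positive character on C1 as the bond to C7 lengthens. It expected the hydroxyl hydrogen to be delivered readily to the diene terminus. Against that, the forecaster judged the allene to be less stable than the conjugated diene it comes from, so the carbon-carbon bond should be well stretched before the allene is developed. Weighing the carbonyl gain against the allene cost, the forecaster concluded that the barrier should sit below that of an all-carbon analogue of this fragmentation. For the geometry it expected C1-C7 to be stretched well beyond a single bond and H8 to sit roughly between its two partners. The forecaster argued that carbonyl formation would push the step while the allene would hold it back, so the transition state should be neither early nor late but central.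

Bond orders (Wiberg, IAO basis) and IAO charges are ours, at B3LYP-D3(BJ)/def2-SVP on the geometries of the RGD1 data set. The saddle point and the energies are that set's own: electronic energies at B3LYP-D3/TZVP in the gas phase, each side as the set optimised it, each molecule on its own. The set assigned the saddle point to this reaction with a trained classifier, and it reports no path followed from it at a DFT level.

Geometry comes before energies in these notes. For the carbon-carbon bond that breaks, the optimised saddle point has C1-C7 at 2.14 Å at the transition state. The forecast of 2.10 Å for C1-C7 came out 0.04 Å too short, which counts as a hit. Next the hydrogen and its two partners. On the oxygen side the structure shows O8-H8 at 1.22 Å. For this distance, the forecast of 1.25 Å for O8-H8 came out 0.03 Å too long, which counts as a hit. On the carbon side of the same hydrogen there is C2-H8 at 1.41 Å; nobody committed to a value for that one, so I just note it.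

Bond orders next, to see what the distances amount to. The ring at the saddle point contains C2-H8 with a bond order of 0.37, and the bond order of C1-C7 at the transition state, 0.37, is smaller than that of O8-H8, 0.45. The three bonds that only change their order stand between single and double: C1-O8 with a bond order of 1.30 at the transition state, C7-C5 with a bond order of 1.43 and C5-C2 with a bond order of 1.35.

How far has each of the forming and breaking bonds come, as a share of its own change? C2-H8 has made 39% of its change in bond order, and O8-H8 has made 45% of its change in bond order. C1-C7 has made 60% of its change in bond order. As one figure for all three, on average the three forming and breaking bonds stand at 48% of their change in bond order. The analysis also assigns a synchronicity of 0.87 at the transition state. On where the saddle point sits between the two sides, the blind forecast that the transition state would be central holds: the saddle point is central.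

Energies to finish. Between reactant and the two products stands a reaction energy that comes to 3.0 kcal/mol. For the back reaction there is a reverse barrier above the separate products that comes to 44.5 kcal/mol. In the forward direction the calculation gives a 47.5 kcal/mol barrier above the reactant. Worth marking in the margin: the blind forecast of 30.0 kcal/mol for the barrier came out 17.5 kcal/mol too low.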